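Three bonds have to be made or broken in `COC(=O)c1ccc([CH2:9][C:5](=[O:2])[N-:1][Br:4])cc1>>COC(=O)c1ccc([CH2:9][N:1]=[C:5]=[O:2])cc1.[Br-:4]`: C9-N1 forms, C9-C5 breaks and N1-Br4 breaks. As drawn, from left to right, this step is a Hofmann rearrangement of an N-haloamide anion to an isocyanate and a halide ion.

The left side of the drawing is a single anion. N1 carries the formal negative charge and is bonded to two atoms, Br4 and the carbonyl carbon C5. C5 also holds O2 and the methylene carbon C9, and C9 is attached to a benzene ring that bears a methyl ester group in the para position. On the right side the ring and the ester group stand unchanged, C9 is bonded to N1, and N1 and O2 flank C5 in the isocyanate group. Br4 stands apart as a bromide ion. C5-N1 rises to a double bond in the drawing. C9 thus exchanges one neighbour for another: it is bonded to C5 on the left and to N1 on the right. What the drawing leaves open is the height of the path and the sequence of these changes.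

What follows is electronic energy at B3LYP-D3(BJ)/ma-def2-SVP (with p functions on hydrogen) in a conductor-like polarizable continuum model of water wherever nothing else is named, with each barrier counted from the minimum at the reactant end of the path; the geometries were optimised in that medium too. Bond orders are Wiberg bond orders in the IAO basis.

N1 and C9 are the atoms to watch along the climb: at 24% of the stretch of the path in which the bonds change the electronic energy at B3LYP-D3(BJ)/ma-def2-SVP (with p functions on hydrogen) in a conductor-like polarizable continuum model of water is 11.8 kcal/mol above the minimum at the reactant end of the path, with C9-N1 at 2.23 Å (bond order 0.10), C9-C5 at 1.64 Å (0.76), N1-Br4 at 2.39 Å (0.63). The path has a single stage.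

Where on this path does the transition state lie? The transition state lies at 39% of the stretch of the path in which the bonds change. How high is the barrier there? The calculation gives a 15.5 kcal/mol barrier in electronic energy above the minimum at the reactant end of the path at B3LYP-D3(BJ)/ma-def2-SVP (with p functions on hydrogen) in a conductor-like polarizable continuum model of water. Beside it stands a 19.8 kcal/mol barrier in electronic energy above the minimum at the reactant end of the path at ωB97M-V/def2-TZVP//B3LYP-D3(BJ)/ma-def2-SVP (with p functions on hydrogen) in a conductor-like polarizable continuum model of water.

How far have the three bonds that form and break come at this saddle point? The three forming and breaking bonds have made 45% of their change in bond order at the transition state, on average: by that measure (under 40% early, over 60% late) it is central; where it lies on the way, in per cent of the stretch, is another measure. Which has come further at that point, N1-Br4 or C9-N1? At the transition state, N1-Br4 is further along than C9-N1. And N1-Br4 set against C9-C5? N1-Br4 is further along than C9-C5 at the transition state. Do N1-Br4 and C9-N1 change together or one after the other? Along the path C9-N1 lags behind N1-Br4.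

Then attention turns to C9-N1, with C9-C5 and N1-Br4 in view: at 98% of the stretch of the path in which the bonds change the electronic energy at B3LYP-D3(BJ)/ma-def2-SVP (with p functions on hydrogen) in a conductor-like polarizable continuum model of water is 22.4 kcal/mol below the minimum at the reactant end of the path, with C9-N1 at 1.52 Å (bond order 0.88), C9-C5 at 2.17 Å (0.05), N1-Br4 at 3.19 Å (0.01). At 98% of that stretch the path is not yet at its end: the energy there lies 17.5 kcal/mol above the minimum at the product end of the path. The step comes out with a reaction energy of -39.9 kcal/mol in electronic energy between the minima at the two ends of the path at B3LYP-D3(BJ)/ma-def2-SVP (with p functions on hydrogen) in a conductor-like polarizable continuum model of water.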